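Let us put the two molecules on the board, `C[CH2:2][OH:7]` and `N=[C:5]=[NH:6]`, and read what sits where. In the alcohol, C2 carries a methyl group, the hydrogen H2 and the oxygen O7, and O7 carries H7. In the other partner, C5 is the middle carbon, doubly bonded to a nitrogen on either side, and N6 is one of these nitrogens. The products are `C[CH:2]=[O:7]` and `[H]/N=[CH:5]/[NH2:6]`. Two hydrogens change owner. O7-H7 breaks and N6-H7 forms. C2-H2 breaks and C5-H2 forms. C2-O7 rises to a double bond, and N6-C5 drops to a single bond. If we go round the reacting atoms, O7, H7, N6, C5, H2 and C2, we count a ring of six atoms at the transition state.

What would one expect from the drawing alone? The forecaster reasoned that N6 is basic and that H7 is the most acidic hydrogen of the alcohol, so that the move of H7 could start cheaply. It reasoned that a nitrogen taking up H7 should make C5 hungrier for H2, and that the negative character growing on O7 should make C2 a readier giver of H2. The forecaster judged the transfer of H2 to be the heavier work, since it would have to part a strong bond while the carbon-oxygen double bond is built. It therefore expected N6-H7 to change before C5-H2, and it expected a path over a single transition state but in two stages. The forecaster pictured H2 as shared between C2 and C5 at the top, so it expected a central transition state. For the height, the forecaster argued that a neutral alcohol with nothing to hold the alkoxide should pay dearly, and that the cumulated double bonds and the ring should give some relief.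

Now we walk along the path. Two conventions go on the board: by bond order is meant the Wiberg bond order in the IAO basis, by charge the IAO charge; and energies are given in electronic energy at B3LYP-D3(BJ)/def2-SVP in the gas phase, unless something else is named, and a barrier is counted from the complex of the two partners.

We look at the four bonds to hydrogen at the reactant end of the stretch. The calculation finds that 1% into the stretch of the path in which the bonds change, the electronic energy at B3LYP-D3(BJ)/def2-SVP in the gas phase stands at 10.0 kcal/mol above the complex of the two partners; C5-H2 is 1.98 Å long (bond order 0.03), N6-H7 is 1.70 Å long (0.12), C2-H2 is 1.10 Å long (0.91), O7-H7 is 0.97 Å long (0.76).

Next we go to the top and ask how each hydrogen stands between its two heavy atoms. There the calculation gives the following: 51% into that stretch the energy stands at 33.9 kcal/mol; C5-H2 is 1.42 Å long (bond order 0.38), N6-H7 is 1.25 Å long (0.47), C2-H2 is 1.30 Å long (0.54), O7-H7 is 1.21 Å long (0.42).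

Where does the top lie on the path? According to the calculation, the transition state lies at 51% of the stretch of the path in which the bonds change. On that position, the blind forecast that the transition state would be central holds: judged by how far the bond changes have come, the transition state is central.

Do the two hydrogens travel one after the other? For the bond to nitrogen the calculation finds that N6-H7 is half changed at 51% of the stretch of the path in which the bonds change, and for the bond to carbon that C5-H2 is half changed at 55% of that stretch. On the sequence, the blind forecast that N6-H7 would change before C5-H2 along the path does not hold: along the path N6-H7 and C5-H2 change together. On the form of the path, the forecast that the path would run in two stages does not hold: along the path the bonds change in one stage.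

That leaves the height. For the path we have just walked, the calculation gives a barrier of 33.9 kcal/mol in electronic energy above the complex of the two partners at B3LYP-D3(BJ)/def2-SVP in the gas phase. Beside it, on the same geometries, it gives a barrier of 42.4 kcal/mol in electronic energy above the complex of the two partners at ωB97M-V/def2-TZVP//B3LYP-D3(BJ)/def2-SVP in the gas phase. As for the height, the blind forecast of 33.0 kcal/mol for the barrier in electronic energy above the complex of the two partners at B3LYP-D3(BJ)/def2-SVP in the gas phase came out 0.9 kcal/mol too low, which counts as a hit.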